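What could the forecaster see, and what not? It saw the drawn structures, the list of bonds that change, and the question. It saw no number. I want the same view before I go on.

I read the reactant, `N[O:8]/[CH:6]=[C:1](/N)[C:9](N)=O`. C1 and C6 are joined by a double bond. C1 carries an amino group and the amide carbon C9. C6 carries one hydrogen and the oxygen O8, and O8 carries an amino group of its own. The products are `N[O:8][C:9](N)=O` and `N[C:1]#[CH:6]`. So I compare the two sides. C9-O8 forms. C9-C1 breaks. C6-O8 breaks. C1 and C6 are drawn with a triple bond in the product. The whole amide group sits on oxygen in the product, where it sat on carbon in the reactant. The reacting atoms are C1, C6, O8 and C9.

Now the reasoning of the forecaster. The forecaster pictured a lone pair of O8 attacking the carbonyl carbon C9. It reasoned that the carbonyl oxygen and the amino group on C9 should make that carbon open to attack, which should help the oxygen add, but it was mistaken about the amino group, which donates its lone pair to the carbonyl and makes C9 less open to attack. The forecaster argued that two strong sigma bonds are given up for one. It thought the small alkyne with its amino group should be a costly product. From that cost the forecaster inferred a late transition state. It expected C9-C1 to be largely broken there, and it expected C9-O8 to be fairly advanced. For the barrier the forecaster judged that the small ring would be awkward for the orbitals involved. It thought the carbonyl group might give some relief. On balance it expected a high barrier.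

The saddle point and the energies are the RGD1 data set's: electronic energies at B3LYP-D3/TZVP in the gas phase, each side as the set optimised it, each molecule on its own. The set assigned the saddle point to this reaction with a trained classifier and reports no path followed from it at a DFT level. Bond orders (Wiberg, IAO basis) and IAO charges are ours, at B3LYP-D3(BJ)/def2-SVP on the set's geometries.

I begin with the shape. At the saddle point the reacting atoms form a ring of four atoms. I take the new bond and ask how close the two atoms stand. The optimised structure has C9-O8 at 1.69 Å at the transition state. The forecast of 1.80 Å for C9-O8 is 0.11 Å longer than the calculated value and counts as a hit.

Next the bond from the amide carbon to the alkene carbon. The same structure shows C9-C1 at 1.94 Å. For this distance, the forecast of 2.05 Å for C9-C1 is 0.11 Å longer than the calculated value and counts as a hit.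

The third side of the ring is the carbon-oxygen bond at C6. Here I find C6-O8 at 1.97 Å. The forecaster gave no figure for this one, and I move on.

Lengths are one measure. Bond orders are another. I note a C9-O8 bond order of 0.56 and a C9-C1 bond order of 0.40. Beside them stand a C6-O8 bond order of 0.34 and a C1-C6 bond order of 2.08.

How far has each bond come between the two sides? As shares of the change: C9-O8 stands at 57% of its change in bond order, and C9-C1 stands at 58% of its change in bond order. For the remaining one, C6-O8 stands at 67% of its change in bond order. On average the three forming and breaking bonds stand at 61% of their change in bond order. I also write down a synchronicity of 0.95 at the transition state. On where the saddle point lies between the two sides: the blind forecast that the transition state would be late holds: the transition state is late.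

Now the energies. I take the balance of the two sides before the height. The calculation finds a reaction energy of 31.5 kcal/mol. For the way back it has a 54.5 kcal/mol reverse barrier above the separate products. What remains is the forward climb, which comes out as an 86.0 kcal/mol barrier above the reactant. As to that height, the blind forecast of 45.0 kcal/mol for the barrier lies 41.0 kcal/mol under the calculated value.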